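The bonds to be made and broken are read from the two sides of `CO[C@@H:6]1[C:8](=O)[CH:1]=[C:3]1C[Si](C)(C)C>>CO/[CH:6]=[C:3](/C[Si](C)(C)C)[CH:1]=[C:8]=O`. One bond breaks, C8-C6, and no bond forms between atoms that were unconnected. The other three changes stay within the carbon skeleton: C8-C1 rises to a double bond, C3-C6 rises to a double bond, and C1-C3 drops to a single bond. No atom enters or leaves, so reactant and product are isomers. The reactant is a four-membered carbocycle made of C6, C8, C1 and C3. C8 is the ring carbonyl carbon, C1 bears one hydrogen and is doubly bonded to C3, C3 carries the trimethylsilylmethyl group, and C6 carries one hydrogen and the methoxy group and is bonded to both C3 and C8. Of the four ring bonds, three remain as connections and one is cut, so the ring becomes an open chain of four carbons running C6, C3, C1, C8. C8 ends as the middle carbon of a ketene, doubly bonded to C1 and to its oxygen. The methoxy group stays on C6 and the trimethylsilylmethyl group stays on C3, and neither group changes a bond of its own. The tally of double bonds as drawn is two in the reactant, the ring alkene and the carbonyl, and three in the product, the carbonyl, C8-C1 and C3-C6. C6 is a stereocentre in the reactant, with four different groups on it. In the product C6 is a doubly bonded carbon, and the stereocentre has given way to a defined double-bond geometry: the product is drawn with the methoxy group cis to C1 across C3-C6. How high is the saddle point that connects the ring to the open chain? No structure was relaxed in a solvent: each number there rests on single points at the gas-phase geometries and is set against the gas phase; energies are electronic, at B3LYP-D3(BJ)/def2-SVP, the barrier counted from the minimum at the reactant end of the path; 0.5 kcal/mol or less counts as about the same. For this ring opening the calculation finds a barrier of 34.2 kcal/mol in the gas phase. The conductor-like model raises the barrier by 0.9 kcal/mol in acetonitrile and raises it by 0.5 kcal/mol in toluene: the second counts as about the same as in the gas phase. SMD raises the barrier by 1.3 kcal/mol in acetonitrile and raises it by 1.0 kcal/mol in toluene. Which of the two continuum models is used, the conductor-like one or SMD, moves the barrier by no more than 0.5 kcal/mol for either solvent. By charge is meant the IAO charge. The labelled atoms are the carbons C1, C3, C6 and C8 of the reactant's ring as drawn, and the bonds that change at them are C8-C6, which breaks, along with C8-C1, C3-C6 and C1-C3. The labelled atoms bear about as much charge, whatever its sign, at the transition state as at the reactant end of the path. In every 100 steps computed alike whose labelled atoms bear about as much charge, signs aside, at the transition state, acetonitrile in the conductor-like model lowers the barrier in 51, raises it in 16 and leaves it about the same in 33: this step belongs to the 16 with the higher barrier; in SMD acetonitrile raises this step's barrier.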